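The question is how high the barrier of the step `CC(=O)[N-:2][N+:5](C)=[CH2:8].C1COC([C:9]#[CH:1])O1>>CC(=O)[N:2]1[N:5](C)[CH2:8][CH:1]=[C:9]1C1OCCO1` stands, how long its two new contacts are at the transition state and what that transition state looks like.

The forecaster could see the structures, the bonds that change, the level, the medium and what was asked; it could see no number of the calculation. As drawn, from left to right, this step is a 1,3-dipolar cycloaddition of an azomethine imine to an alkyne. Partner A is `[CH2:8]=[N+:5](C)[N-:2]C(C)=O`, which bears N2, N5 and C8, and partner B is `[CH:1]#[C:9]C1OCCO1`, which bears C1 and C9.

The structures can be read as drawn. In partner A the acetyl group sits on N2, which carries the formal negative charge. N5 carries the formal positive charge, a methyl group and the double bond to C8. In partner B the triple bond joins the terminal carbon C1 to C9, and C9 carries the acetal ring. Two bonds form, C8-C1 and N2-C9. C8-N5 drops to a single bond, and C1-C9 becomes the double bond of the new ring. The drawn product holds two five-membered rings, the new one with its two adjacent nitrogens and the acetal ring carried over.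

The forecaster reasoned that C8 would be a bare methylene iminium carbon, open and strongly electrophilic. It pictured C1 as the unhindered end of the alkyne, so it expected a short C8-C1 contact at the transition state. The forecaster argued that the N2-C9 contact should be appreciably longer because it pictured N2 as a delocalized, acyl-stabilized nitrogen and C9 as a carbon shielded by the acetal ring. For the barrier, the forecaster judged the interaction between the frontier orbitals of the dipole and an essentially unactivated alkyne to be moderate. It assumed that the loss of translational and rotational freedom would already be paid in the complex, and it guessed its barrier from the complex on those two thoughts. The forecaster pictured one new bond well on its way, the other only beginning and the alkyne still close to linear. It concluded that the transition state would be central.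

Now the calculation. How far apart do the reacting atoms stand at the saddle point? The optimised structure has a C8-C1 distance of 2.19 Å at the transition state. The forecast of 2.20 Å for C8-C1 is 0.01 Å longer than the calculated value and counts as a hit. On the nitrogen side of the forming ring the calculation finds an N2-C9 distance of 2.39 Å. The forecast of 2.60 Å for N2-C9 is 0.21 Å longer than the calculated value. For comparison, the new ring closes with a C8-C1 distance of 1.51 Å at the product end of the path and an N2-C9 distance of 1.41 Å.

How high is the climb? For the energies, unless the sentence names something else, read every energy as free energy (harmonic, 1 atm) at ωB97M-V/def2-TZVP on geometries from B3LYP-D3(BJ)/def2-SVP in the gas phase and every barrier as measured from the complex of the two partners. The step needs a barrier of 16.8 kcal/mol at ωB97M-V/def2-TZVP//B3LYP-D3(BJ)/def2-SVP in the gas phase, in free energy (harmonic, 1 atm), above the complex of the two partners. The blind forecast of 18.0 kcal/mol for the barrier in free energy (harmonic, 1 atm) above the complex of the two partners at ωB97M-V/def2-TZVP//B3LYP-D3(BJ)/def2-SVP in the gas phase lies 1.2 kcal/mol over the calculated value and counts as a hit. The step as a whole carries a -50.7 kcal/mol reaction energy at ωB97M-V/def2-TZVP//B3LYP-D3(BJ)/def2-SVP in the gas phase, in free energy (harmonic, 1 atm), between the minima at the two ends of the path.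

Next come the frontier orbitals of the two molecules. Partner A has the HOMO of partner A at -6.0 eV at B3LYP-D3(BJ)/def2-SVP and the LUMO of partner A at -1.7 eV at B3LYP-D3(BJ)/def2-SVP. Partner B has the HOMO of partner B at -7.3 eV at B3LYP-D3(BJ)/def2-SVP and the LUMO of partner B at 0.6 eV at B3LYP-D3(BJ)/def2-SVP. The gap from the HOMO of partner A to the LUMO of partner B at B3LYP-D3(BJ)/def2-SVP, 6.6 eV, is larger than the gap from the HOMO of partner B to the LUMO of partner A at B3LYP-D3(BJ)/def2-SVP, 5.6 eV.

Which way does charge travel between the partners? The charges are IAO charges and the bond orders are of Wiberg's kind, in the IAO basis, at B3LYP-D3(BJ)/def2-SVP. In the computed structure, partner A has given up 0.04 e of charge at the transition state, and partner B has taken up 0.04 e of charge at the transition state. The nitrogen end of the dipole runs from a charge of -0.41 e on N2 at the reactant end of the path to a charge of -0.33 e on N2 at the transition state. Its methylene end runs from a charge of -0.19 e on C8 at the reactant end of the path to a charge of -0.15 e on C8 at the transition state. The terminal alkyne carbon runs from a charge of -0.22 e on C1 at the reactant end of the path to a charge of -0.25 e on C1 at the transition state.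

How far have the bonds come? Among the new bonds the saddle point shows C8-C1 with a bond order of 0.32 and N2-C9 with a bond order of 0.22. Among the old multiple bonds it shows C8-N5 with a bond order of 1.44 and C1-C9 with a bond order of 2.54. C8-C1 has covered 31% of the way to its product bond order, and N2-C9 has covered 20% of the way to its product bond order. The two forming bonds have made 26% of their change in bond order on average. The step has a synchronicity of 0.79 at the transition state, and the path runs in one stage. The blind forecast that the transition state would be central does not hold: the transition state is early.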